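What happens to the bonds in the step `CC(C)(C)[CH2:7][C:1](=O)[CH:8]=[N+:3]=[N-:5]>>CC(C)(C)[CH2:7][CH:8]=[C:1]=O.[N:3]#[N:5]`, what barrier does it have in each of two kinds of calculation on one set of geometries, and what can be carried to a next step of its class?

In the reactant `CC(C)(C)[CH2:7][C:1](=O)[CH:8]=[N+:3]=[N-:5]`, the carbonyl carbon C1 is bonded to two other carbons: C7, a methylene carbon that also bears a tert-butyl group, and C8, which bears one hydrogen and the diazo group. As drawn, from left to right, this step is a Wolff rearrangement.

The diazo group is a chain of two nitrogens joined to C8 through N3. As drawn, C8 is double-bonded to N3 and N3 is double-bonded to N5; N3 carries a formal positive charge, N5 a formal negative charge, and the molecule as a whole is neutral. The tert-butyl group stays as it is, the hydrogens on C7 and C8 stay on their carbons, and the carbon-oxygen double bond is drawn alike on both sides.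

Two bonds break and one forms. C8-N3 breaks, and the two nitrogens leave as `[N:3]#[N:5]`, in which N3-N5 rises to a triple bond. C7-C1 breaks and C7-C8 forms, which carries C7 with its tert-butyl group from C1 over to C8. The product `CC(C)(C)[CH2:7][CH:8]=[C:1]=O` is a ketene: C1-C8 rises to a double bond, C8 now bears C7, its hydrogen and C1, and C1 bears C8 and the oxygen alone.

Both barriers are electronic energies in the gas phase, counted from the reactant at its lowest located minimum, on geometries from B3LYP-D3(BJ)/def2-SVP. At B3LYP-D3(BJ)/def2-SVP this step's barrier is 43.7 kcal/mol, at B3LYP-D3(BJ)/def2-TZVP 38.2 kcal/mol: a move by -5.5 kcal/mol. In its class, 97 steps computed alike, the same change comes to -5.7 kcal/mol in the median and to between -6.3 kcal/mol and -4.9 kcal/mol in eight of ten: this step lies inside that span. Add the class's median to a barrier at B3LYP-D3(BJ)/def2-SVP: in eight of ten or more of these steps the sum lay within 0.8 kcal/mol of the barrier at B3LYP-D3(BJ)/def2-TZVP; on a next step of the class allow for as much. For this step the sum is 38.0 kcal/mol and the barrier at B3LYP-D3(BJ)/def2-TZVP 38.2 kcal/mol: 0.2 kcal/mol apart, within the allowance.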